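Student: How high is the barrier of this cycloaddition, and does the answer depend on how it is quoted?

Tutor: Start with the structures as drawn. The dipole `Cl[C:5]#[N+:9][O-:4]` carries a chlorine on C5, and C5 is joined through N9 to the negatively charged O4. In the alkene `CC[C:7](C(=O)OC)=[CH2:1]`, C7 bears an ethyl group and a methyl ester group, while C1 is a plain methylene end. C5-C7 forms and O4-C1 forms, so a ring closes. The product `CC[C@:7]1(C(=O)OC)[C:5](Cl)=[N:9][O:4][CH2:1]1` has C7 as a carbon with four carbon neighbours.

The forecaster reasoned that both the chlorine and the ester pull electron density, so that the pair should interact weakly. It reasoned that bonding C5 to the carbon carrying two substituents should cost extra energy. It expected the barrier to lie above that of an ordinary addition of this kind. For the reaction energy, the forecaster argued that two pi bonds would be traded for two sigma bonds, which should release much energy, and that the lost conjugation of the ester would take a part of it back.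

Now a convention is needed: unless something else is named, an energy here is an electronic energy at ωB97M-V/def2-TZVP on geometries from B3LYP-D3(BJ)/def2-SVP in the gas phase, and a barrier is counted from the separated molecules. For this saddle point, with its ring of five reacting atoms, the calculation finds a barrier in electronic energy above the separated molecules at ωB97M-V/def2-TZVP//B3LYP-D3(BJ)/def2-SVP in the gas phase that comes to 8.0 kcal/mol. On the height of the climb, the blind forecast of 15.0 kcal/mol for the barrier in electronic energy above the separated molecules at ωB97M-V/def2-TZVP//B3LYP-D3(BJ)/def2-SVP in the gas phase came out 7.0 kcal/mol too high. The product side lies at a -56.7 kcal/mol reaction energy in electronic energy between the separate, relaxed molecules of the two sides at ωB97M-V/def2-TZVP//B3LYP-D3(BJ)/def2-SVP in the gas phase. The blind forecast of -42.0 kcal/mol for the reaction energy in electronic energy between the separate, relaxed molecules of the two sides at ωB97M-V/def2-TZVP//B3LYP-D3(BJ)/def2-SVP in the gas phase came out 14.7 kcal/mol too high.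

That barrier is one of several numbers for the same geometries. Across the levels, the barrier in electronic energy above the separated molecules in the gas phase, always with the saddle point and the minima on both sides as optimised at B3LYP-D3(BJ)/def2-SVP, comes to 3.0 kcal/mol at B3LYP-D3(BJ)/def2-SVP, 3.7 kcal/mol at PBE0-D3(BJ)/def2-SVP, 6.2 kcal/mol at PBE0-D3(BJ)/def2-TZVP, 7.6 kcal/mol at ωB97X-D/def2-SVP and 8.0 kcal/mol at ωB97M-V/def2-TZVP. Against the geometry's own level, in electronic energy in the gas phase, the change from B3LYP-D3(BJ)/def2-SVP to PBE0-D3(BJ)/def2-SVP//B3LYP-D3(BJ)/def2-SVP moves the barrier, counted from the separated molecules, by 0.7 kcal/mol, which counts as about the same. With the other basis, in electronic energy in the gas phase, the change from B3LYP-D3(BJ)/def2-SVP to PBE0-D3(BJ)/def2-TZVP//B3LYP-D3(BJ)/def2-SVP raises the barrier, counted from the separated molecules, by 3.2 kcal/mol. Next, in electronic energy in the gas phase, the change from B3LYP-D3(BJ)/def2-SVP to ωB97X-D/def2-SVP//B3LYP-D3(BJ)/def2-SVP raises the barrier, counted from the separated molecules, by 4.6 kcal/mol.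

The medium comes at the end. For toluene, going from the gas phase to a conductor-like polarizable continuum model of toluene at B3LYP-D3(BJ)/def2-SVP, in electronic energy, moves the barrier, counted from the separated molecules, by 0.9 kcal/mol, which counts as about the same, and going from the gas phase to the SMD (solvation model based on density) continuum model of toluene at B3LYP-D3(BJ)/def2-SVP, in electronic energy, moves the barrier, counted from the separated molecules, by 0.7 kcal/mol, which counts as about the same. For acetonitrile, going from the gas phase to a conductor-like polarizable continuum model of acetonitrile at B3LYP-D3(BJ)/def2-SVP, in electronic energy, raises the barrier, counted from the separated molecules, by 1.7 kcal/mol, and going from the gas phase to the SMD (solvation model based on density) continuum model of acetonitrile at B3LYP-D3(BJ)/def2-SVP, in electronic energy, moves the barrier, counted from the separated molecules, by 0.7 kcal/mol, which counts as about the same.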